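`[CH2:5]=[NH+:7][CH2-:8].C[C:4](C)=[CH:2]OC(F)(F)F`

Bonds to make are C5-C4 and C8-C2, with none to break outright, in `[CH2:5]=[NH+:7][CH2-:8].C[C:4](C)=[CH:2]OC(F)(F)F>>C[C:4]1(C)[CH2:5][NH:7][CH2:8][C@@H:2]1OC(F)(F)F`. The step drawn here, read from left to right, is a 1,3-dipolar cycloaddition of an azomethine ylide to an alkene. The left side holds two molecules. The ylide is a three-atom chain of C5, N7 and C8. C5 is a methylene end joined to N7 by a double bond. N7 carries one hydrogen and the formal positive charge. C8 is a methylene end that carries the formal negative charge and is joined to N7 by a single bond. The alkene has its double bond between C4 and C2. C4 bears two methyl groups, and C2 bears one hydrogen and the trifluoromethoxy group, attached through its oxygen. The right side is one neutral molecule built on a saturated five-membered ring that contains one nitrogen. Round that ring the atoms run C4, C5, N7, C8, C2. C5-N7 drops to a single bond, and C4-C2 drops to a single bond. N7 is now an uncharged ring nitrogen with one hydrogen, and C8 carries no charge. C2 is drawn with a defined configuration, the one stereocentre of the product. The geometries come from B3LYP-D3(BJ)/def2-SVP and stay the same at both levels; a reaction energy is the difference between the separate, relaxed molecules of the two sides; the comparison is of electronic energies in the gas phase. This step's reaction energy reads -64.9 kcal/mol at B3LYP-D3(BJ)/def2-SVP and -72.9 kcal/mol at ωB97M-V/def2-TZVP: a shift of -8.0 kcal/mol. In this class, with 449 steps counted, the shift has its median at -6.9 kcal/mol; -8.5 kcal/mol to -5.0 kcal/mol holds eight of ten; among those counted, this step lies inside that span. On a further step of the class, the class's rule gives that step's reaction energy at ωB97M-V/def2-TZVP as the one at B3LYP-D3(BJ)/def2-SVP less 6.9 kcal/mol, give or take 1.9 kcal/mol, that span's farthest reach from its median; it is the shift's spread that the margin measures: how near either level comes to the true value is another matter. For this step the rule yields -64.9 kcal/mol less 6.9 kcal/mol, that is -71.8 kcal/mol, against -72.9 kcal/mol at ωB97M-V/def2-TZVP, 1.1 kcal/mol away, inside the margin.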